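On the structures of `c1(ccc(cc1)F)/[N:4]=[CH:1]/c1cn(N(c2ccncc2)C)cc1.[CH:5](/[N:3]1CCC[C@H]1[C:8]([OH:11])=O)=[CH:10]\C>>[C@H]1(CCC/[N+:3]1=[CH:5]\[C@@H:10](C)[C@@H:1]([NH:4]c1ccc(cc1)F)c1cn(cc1)N(c1ccncc1)C)[C:8](=O)[O-:11]` the first thought would be of an acid handing its proton to the imine nitrogen as the enamine carbon bonds to the imine carbon. What happens here is an addition of a proline enamine to an imine. In the imine, C1 is double-bonded to N4, N4 bears a fluorophenyl group, and C1 is attached to a carbon of a pyrrole ring. In the enamine, C10 is double-bonded to C5, and C5 is bonded to N3 of a five-membered ring. A ring carbon next to N3 carries the carboxylic acid group, and O11 of that group bears H11. Between the two sides, C1-C10 and N4-H11 form and H11-O11 breaks. C1-N4 drops to a single bond, C5-C10 falls to a single bond, and N3-C5 turns into a double bond. The product carries a formal positive charge on N3 and a formal negative charge on O11.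

The forecaster reasoned that the acid would activate the imine in a compact cyclic arrangement. It reasoned that the gas phase would carry a severe charge separation if the proton were not delivered. The forecaster judged the imine not especially electrophilic. It argued that the electron-rich pyrrole ring would stabilise the carbon-nitrogen double bond and raise the intrinsic cost of addition. The fluorophenyl group was thought to do little. The forecaster assumed that N4 would be only modestly basic and would need substantial protonation before C1 became reactive. The enamine should be a good donor, and the methyl group on C10 should add some cost. The forecaster reasoned that the contact between the acid and the imine nitrogen would offset much of the intrinsic barrier, and that attraction between the large partners would do the same. The forecaster concluded that a positive barrier would remain. The forecaster reasoned from like acid-assisted additions to a length for the partial C1-C10 bond at the saddle point. The proton should sit clearly shifted toward N4 and not fully transferred, and H11-O11 should be stretched beyond a normal hydroxyl length.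

The neural network potential OrbMol v2 yielded both geometries and energies. The measure is gas-phase electronic energy, from the isolated molecules. The calculation arrives at a barrier that comes to 5.5 kcal/mol. The blind guess of 9.0 kcal/mol for the barrier lies 3.5 kcal/mol over the calculated value. The step comes with a reaction energy of -10.4 kcal/mol between the separate, relaxed molecules of both sides. One initial conformer underlies the barrier.

The new carbon-carbon link appears at the transition state as C1-C10 at 2.15 Å in the transition state. The guess of 2.05 Å for C1-C10 is 0.10 Å shorter than the calculated value. The optimised product has a C1-C10 distance of 1.58 Å at the path's end. Bond orders are of Wiberg's kind, by GFN2-xTB. For this link and its neighbours the saddle point shows C1-C10 with a bond order of 0.36 in the transition structure, C5-C10 with a bond order of 1.37 and C1-N4 with a bond order of 1.31. Around the enamine nitrogen and the carboxyl group the same structure has N3-C5 with a bond order of 1.43 and O11-C8 with a bond order of 1.44. The two bonds to the proton appear as N4-H11 with a bond order of 0.82 and H11-O11 with a bond order of 0.07. In lengths, the saddle point has an N4-H11 length of 1.04 Å at the saddle point, and the product has an N4-H11 length of 1.02 Å at the path's product end. The acid in the reactant shows an H11-O11 distance of 0.98 Å at the start of the path. The saddle point itself has H11-O11 of length 1.69 Å at the saddle. The guess of 1.15 Å for H11-O11 is 0.54 Å shorter than the calculated value. The potential was built to copy ωB97M-V with def2-TZVPD. A shift fitted to DFT on related steps lowered the energy of the saddle point by three tenths of a kcal/mol. Zero-point energy is not part of the electronic energies, while a hydrogen moves in this step.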